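The nitrone `[CH2:3]=[N+:4]([O-:7])CC` has an ethyl group on N4 and a bare methylene end at C3, and it is the same partner in both reactions. The (methoxycarbonyl)methyl member is drawn as `CC[N+:4](=[CH2:3])[O-:7].COC(=O)CC[C:2]#[CH:9]>>CC[N:4]1[CH2:3][CH:9]=[C:2](CCC(=O)OC)[O:7]1`. The new bond C3-C9 forms at the terminal alkyne carbon, which bears a hydrogen, and the new bond O7-C2 forms at the internal alkyne carbon, which bears the chain. Two bonds form, and a ring of five atoms closes through N4, C3, C9, C2 and O7. The dimethylcarbamoyl member replaces the alkyne with `[CH:9]#[C:2]CC(=O)N(C)C`. The change stands on C2, an atom that gains a bond. One methylene unit joins the amide carbonyl to C2, whereas two methylene units join the ester carbonyl to C2 in the other member.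

The forecaster reasoned that the nitrone's filled orbital would feed the alkyne's empty one. It reasoned that anything pulling density out of the triple bond would lower the barrier. It expected the remote ester carbonyl to pull only weakly on the alkyne. It expected the amide carbonyl to reach the triple bond more effectively. The forecaster thought the amide oxygen could also offer a small electrostatic gain by turning toward the nitrone. The forecaster concluded that the dimethylcarbamoyl member would have the lower barrier and guessed the gap as well.

The setting, unless another is named: electronic energy, ωB97M-V/def2-TZVP//B3LYP-D3(BJ)/def2-SVP, the gas phase, with a barrier measured from the separated molecules. On the direction of the effect, the blind forecast that the dimethylcarbamoyl member would have the lower barrier does not hold: the barrier in electronic energy above the separated molecules at ωB97M-V/def2-TZVP//B3LYP-D3(BJ)/def2-SVP in the gas phase for the dimethylcarbamoyl member, 11.6 kcal/mol, is higher than that for the (methoxycarbonyl)methyl member, 10.0 kcal/mol. The blind forecast of 1.2 kcal/mol for the gap by which the dimethylcarbamoyl member would lie below the other, both barriers taken in electronic energy above the separated molecules at ωB97M-V/def2-TZVP//B3LYP-D3(BJ)/def2-SVP in the gas phase, came out 2.8 kcal/mol too large. From one member to the other, the barrier in electronic energy above the separated molecules at ωB97M-V/def2-TZVP//B3LYP-D3(BJ)/def2-SVP in the gas phase of the dimethylcarbamoyl member lies 1.6 kcal/mol above that of the (methoxycarbonyl)methyl member.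

What do the two transition states look like? The changed chain stands on C2. The bond to ask about is O7-C2, and then C3-C9. By bond order is meant the Wiberg bond order in the IAO basis, by charge the IAO charge, at B3LYP-D3(BJ)/def2-SVP. For these bonds and for the reacting carbons and oxygen, the two members are about the same in the share of its change in bond order that C3-C9 has made, the share of its change in bond order that O7-C2 has made, the charge on C3, the charge on O7, the charge on C9 and the charge on C2, all at the transition state. Along the path, the transition state is early in both members. At the end of the step, the reaction energy in electronic energy between the separate, relaxed molecules of the two sides at ωB97M-V/def2-TZVP//B3LYP-D3(BJ)/def2-SVP in the gas phase for the (methoxycarbonyl)methyl member, -52.7 kcal/mol, and that for the dimethylcarbamoyl member, -51.9 kcal/mol, are about the same. For the geometry's own level, the barrier in electronic energy above the separated molecules at B3LYP-D3(BJ)/def2-SVP in the gas phase for the (methoxycarbonyl)methyl member, 2.9 kcal/mol, is lower than that for the dimethylcarbamoyl member, 4.9 kcal/mol.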